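Question: for the fragmentation `[H]/N=[C:6](\[N:9]=[C:2](\C)[NH2:8])[C:5](N)=O>>[H]/[N:8]=[C:2](\C)[N:9]=[C:6]=N.N[CH:5]=O`, which bonds change, how far has each come at the saddle point, and how high is the barrier?

The reactant `[H]/N=[C:6](\[N:9]=[C:2](\C)[NH2:8])[C:5](N)=O` carries a primary amide group whose carbonyl carbon is C5. C5 is bonded to C6, an imine carbon that also bears the bridging nitrogen N9. N9 is doubly bonded to C2, and C2 holds a methyl group and the amino nitrogen N8, which carries H8. The products are `[H]/[N:8]=[C:2](\C)[N:9]=[C:6]=N` and `N[CH:5]=O`. Setting the drawings side by side, C5-H8 forms, while N8-H8 breaks and C5-C6 breaks. C2-N8 rises to a double bond, C2-N9 drops to a single bond, and C6-N9 rises to a double bond. The reacting atoms H8, N8, C2, N9, C6 and C5 form a ring of six atoms at the transition state.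

The forecaster reasoned that C5, as a carbonyl carbon, should be a poor acceptor for H8. It reasoned that C5 would take up the hydrogen only once its bond to C6 had weakened enough to leave anionic character on the carbamoyl fragment. At the saddle point the forecaster therefore expected C5-C6 to be further along than C5-H8, with C5-C6 strongly stretched. H8 was expected to sit between N8 and C5. The forecaster thought that the six-membered ring would allow a workable transfer angle, but that the rigid unsaturated framework and the need to make C6 linear would add to the cost. It judged that related eliminations with hydrogen transfer to carbon should have high barriers.

The energies are electronic energies at B3LYP-D3/TZVP in the gas phase, each side as the set optimised it, each molecule on its own: the energies and the saddle point come from the RGD1 data set, which assigned the saddle point to this reaction with a trained classifier and reports no path followed from it at a DFT level. Ours are the bond orders (Wiberg, IAO basis) and the IAO charges, at B3LYP-D3(BJ)/def2-SVP on the set's geometries.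

The optimised saddle point has C5-H8 at 1.45 Å and N8-H8 at 1.24 Å and C5-C6 at 2.36 Å at the transition state. For the forming bond, the forecast of 1.50 Å for C5-H8 came out 0.05 Å too long, which counts as a hit. The forecast of 2.25 Å for C5-C6 came out 0.11 Å too short, which counts as a hit. How far has each bond come? In shares of bond order, N8-H8 has made 44% of its change in bond order, and at the transition state, C5-C6 is further along than N8-H8. On the pairing of cleavage and hydrogen delivery: the blind forecast that C5-C6 would be further along than C5-H8 at the transition state holds: at the transition state, C5-H8 is less advanced than C5-C6; by the shares of their change, 76% for C5-C6 and 42% for C5-H8. Over the whole set, the three forming and breaking bonds have made 54% of their change in bond order on average, and the transition state is central.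

Now the energies. The calculation finds a 67.8 kcal/mol barrier above the reactant. As to this height, the blind forecast of 62.0 kcal/mol for the barrier came out 5.8 kcal/mol too low. Comparing the two sides yields a reaction energy that comes to 28.0 kcal/mol. The back reaction faces a reverse barrier of 39.8 kcal/mol above the separate products.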